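At the reactant end of the path stand two partners, `[CH:8]#[N+:5][S-:3]` and `CO[CH:9]=[CH2:4]`. The first is a chain of three atoms: C8 carries one hydrogen and a triple bond to N5, N5 carries a formal positive charge and is joined to S3, and S3 carries a formal negative charge. The second has a double bond between C4 and C9; C4 is a methylene end, and C9 carries one hydrogen and the methoxy group. The product is `CO[C@H:9]1[S:3][N:5]=[CH:8][CH2:4]1`, a ring of five atoms that runs S3, N5, C8, C4, C9 and back to S3, with the formal charges gone and the methoxy group still on C9. C8 and S3 are the two ends of the chain, and C4 and C9 are the two ends of the double bond, so each end of one partner meets an end of the other and a ring closes. Three ring atoms come from the chain and two from the other partner.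

Comparing the drawings gives the bond changes. C8-C4 forms, and S3-C9 forms. C4-C9 drops to a single bond, and the link between C8 and N5 is drawn as a triple bond in the reactant and as a double bond in the product. Two questions are open. Where along the path does the transition state lie? And do the two new bonds change together, or one after the other?

The atoms to watch are the two pairs that must meet, C8 with C4 and S3 with C9, each followed by its distance and its bond order. By bond order is meant the Wiberg bond order in the IAO basis. Unless something else is named, an energy here is an electronic energy at B3LYP-D3(BJ)/def2-SVP in the gas phase, and a barrier is counted from the complex of the two partners. The opening of the stretch gives the starting distances of these pairs. 2% into the stretch of the path in which the bonds change, the electronic energy at B3LYP-D3(BJ)/def2-SVP in the gas phase stands at 3.7 kcal/mol above the complex of the two partners; C8-C4 is 2.65 Å long (bond order 0.07), S3-C9 is 3.29 Å long (0.05).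

The next place to look is the top of the energy profile. The transition state lies at 21% of the stretch of the path in which the bonds change, and judged by how far the bond changes have come, the transition state is early. The climb to that summit comes out as a barrier in electronic energy above the complex of the two partners at B3LYP-D3(BJ)/def2-SVP in the gas phase that comes to 6.5 kcal/mol. Beside it stands a barrier in electronic energy above the complex of the two partners at ωB97M-V/def2-TZVP//B3LYP-D3(BJ)/def2-SVP in the gas phase that comes to 11.1 kcal/mol.

Beyond the summit, attention returns to the same two pairs of atoms, now on the product side of the path. 75% into the stretch of the path in which the bonds change, the electronic energy at B3LYP-D3(BJ)/def2-SVP in the gas phase stands at 21.0 kcal/mol below the complex of the two partners; C8-C4 is 1.54 Å long (bond order 0.95), S3-C9 is 2.50 Å long (0.64).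

The question of sequence remains, and it concerns the whole path. Along the path the bonds change in one stage, and along the path C8-C4 changes before S3-C9. In terms of position on the path, C8-C4 reaches half of its change at 32% of the stretch of the path in which the bonds change, and S3-C9 reaches half of its change at 51% of that stretch.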